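Every bond stays in place on both sides of this step, and the start and the end share a single drawing.

`C(#Cc1nc2c(s1)[CH2:4][N:5]([C:3]([N:1]1CCCC1)=[O:6])[CH2:2]C2)c1ccccc1`

You asked what actually turns here. Read outward from the carbonyl: C3 carries O6, N1 of the pyrrolidine ring, and N5 of the six-membered ring fused to the thiazole. The bond to watch is C3-N5. What happens here is a turn around the bond from carbon to nitrogen in a urea. On either side of N5 sit the methylene carbons C2 and C4, and C4 is bonded to the thiazole carbon that bears sulfur. The phenyl group hangs on its alkyne at the far end of the thiazole. Behind both energies and geometries stands OrbMol v2 (a neural network potential). Before any of that ran, a forecaster looked at the same drawing and reasoned its way to an estimate.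

The forecaster began at C3-N5 and judged it only partly double, because N5 had to share the carbonyl with N1, and each nitrogen therefore gave less than an amide nitrogen gives. It also reasoned that crowding between the fully substituted nitrogens twisted the start a little, which spent some conjugation before any rotation began. As N5 turned, the forecaster pictured its lone pair leaving the carbonyl's pi system and N5 pyramidalizing, while N1 donated harder and tightened its bond to C3, recovering much of the loss. It added that the saddle relieved some of the clash between the ring methylenes and the pyrrolidine, and it settled on a barrier well below that of a simple amide. At that saddle it pictured C3-N5 stretched to about single-bond length. The ends differed, it reasoned, only in whether C2 or C4 lay beside O6, and C4, attached to the electron-poor thiazole carbon bearing sulfur, carried slightly more acidic hydrogens that might touch O6 a little better. It therefore committed to a tiny difference tilted toward the end with C4 beside O6.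

Here is what the calculation returned, energies first. Gas-phase electronic energy is meant, counted from the first minimum. The path passes a saddle point 3.5 kcal/mol above the start and leaves a barrier of 6.2 kcal/mol for the way back. A single starting conformer underlies the barrier. The guess of 9.0 kcal/mol for the barrier was 5.5 kcal/mol too high. That settles the climb, and the ends come next. The step ends 2.7 kcal/mol below its start, and on end minus start the forecaster named -0.1 kcal/mol, which is 2.6 kcal/mol too high. The potential imitates ωB97M-V in def2-TZVPD. Now the atoms, beginning with the methylene carbons beside N5. In the first minimum C2 stands on the side of O6, and in the second minimum C4 does. The dihedral angle O6-C3-N5-C2 reads 58° in the transition state, against about 5° in the first minimum and about 135° in the second minimum, and the dihedral angle O6-C3-N5-C4 reads -64° at the saddle, against about -135° in the first minimum and about -5° in the second minimum. At the transition state C2 and C4 straddle the carbonyl plane and lean toward O6. Next comes the bond you asked about. At the transition state C3-N5 reads 1.44 Å; it is 1.39 Å in the first minimum and 1.39 Å in the second minimum. For the axis at the saddle point the guess, 1.44 Å, equals what was computed. N5 itself and the far side of the carbonyl finish the picture. The angle sum at N5 moves from 348° through about 330° at the saddle point to 348°. C3-N1 runs from 1.38 Å through 1.34 Å in the transition state to 1.37 Å, and the group joined through C3-N1 turns as well. C3-O6 is 1.22 Å at all three points. Just one of the two ways over the top was followed.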